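What barrier and what transition state belong to the step `Fc1cccc([C:3]([C:6]2=[C:4]([CH3:8])CCC2)=[O:1])c1>>Fc1cccc(/[C:3](=[C:6]2\CCC[C:4]2=[CH2:8])[OH:1])c1`? The forecaster could see the structures, the bonds that change, the level and the medium, and it could see no number of the calculation. A full answer needs the barrier, the two lengths around the moving hydrogen at the transition state, and the place of that transition state along the path.

As drawn, from left to right, this step is a [1,5] sigmatropic shift of hydrogen from a methyl group, cis to the carbonyl group, to the oxygen of an enone or enal, giving a dienol.

The reactant holds a five-membered carbon ring with a double bond between C4 and C6. C4 bears the methyl group, whose carbon is C8 and which holds H8. C6 bears the carbonyl carbon C3, which is double-bonded to O1 and also carries a phenyl ring with a fluorine meta to the carbonyl group. The drawn change reads directly off these atoms: H8-C8 breaks and H8-O1 forms. In the same step C8-C4 rises to a double bond, C6-C3 rises to a double bond, C4-C6 drops to a single bond and C3-O1 drops to a single bond. The product thus has an exocyclic methylene group on C4, and C3 carries a hydroxyl group, the aryl ring and a double bond to the ring carbon C6.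

The forecaster reasoned that the ring would enforce the arrangement needed for the shift. It reasoned that the barrier should come from breaking a strong carbon-hydrogen bond and from carrying the hydrogen across between carbon and oxygen. The forecaster thought that the aryl group would help somewhat by conjugating with the forming enol double bond. The forecaster argued that the dienol should be less stable than the ketone because a carbon-oxygen double bond would be traded for a carbon-carbon double bond plus an oxygen-hydrogen bond. The forecaster inferred that the step should be endothermic. The forecaster concluded that the transition state should therefore be late. The forecaster pictured the carbon-hydrogen bond as stretched and the oxygen-hydrogen bond as still longer than in the enol. The forecaster guessed a figure for the barrier and a figure for each of the two lengths.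

For the energies, unless something else is named, barriers are counted from the reactant at its lowest located minimum and given in electronic energy, in the gas phase, at ωB97M-V/def2-TZVP//B3LYP-D3(BJ)/def2-SVP. The hydrogen transfer has a barrier that comes to 31.8 kcal/mol in electronic energy above the reactant at its lowest located minimum at ωB97M-V/def2-TZVP//B3LYP-D3(BJ)/def2-SVP in the gas phase. The blind forecast of 37.0 kcal/mol for the barrier in electronic energy above the reactant at its lowest located minimum at ωB97M-V/def2-TZVP//B3LYP-D3(BJ)/def2-SVP in the gas phase lies 5.2 kcal/mol over the calculated value. Across the whole step the calculation gives a reaction energy that comes to 12.8 kcal/mol in electronic energy between the reactant and the product, each at its lowest located minimum at ωB97M-V/def2-TZVP//B3LYP-D3(BJ)/def2-SVP in the gas phase.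

The structure at the top of the barrier is a saddle point with a single imaginary frequency of 1788i cm-1. H8-O1 makes up 55% of the stretching of the two forming and breaking bonds in the imaginary mode, and H8-C8 makes up 45% of the stretching of the two forming and breaking bonds in the imaginary mode. The path has a single stage.

Now the two lengths, starting with the bond that breaks. This bond has an H8-C8 distance of 1.10 Å at the reactant end of the path and an H8-C8 distance of 1.39 Å at the transition state. The forecast of 1.38 Å for H8-C8 is 0.01 Å shorter than the calculated value and counts as a hit. The forming bond has an H8-O1 distance of 0.97 Å at the product end of the path and an H8-O1 distance of 1.25 Å at the transition state. The forecast of 1.28 Å for H8-O1 is 0.03 Å longer than the calculated value and counts as a hit.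

The electronic side of the answer comes next, and charges are IAO charges and bond orders are Wiberg bond orders in the IAO basis, at B3LYP-D3(BJ)/def2-SVP. For the moving hydrogen the calculation assigns a charge of 0.15 e on H8 at the reactant end of the path and a charge of 0.27 e on H8 at the transition state. On the carbon side stand a charge of -0.40 e on C8 at the reactant end of the path and a charge of -0.46 e on C8 at the transition state. On the oxygen side stand a charge of -0.42 e on O1 at the reactant end of the path and a charge of -0.44 e on O1 at the transition state.

The bonds to the moving hydrogen show H8-O1 with a bond order of 0.42 and H8-C8 with a bond order of 0.43. Four further bonds belong to the carbon and oxygen frame. C8-C4 and C6-C3 are drawn double in the product, and C4-C6 and C3-O1 are drawn double in the reactant. One pair shows C8-C4 with a bond order of 1.37 at the transition state and C6-C3 with a bond order of 1.34. The other pair shows C4-C6 with a bond order of 1.36 and C3-O1 with a bond order of 1.38.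

The last point is how far the transfer has come at the saddle point. H8-O1 stands at 51% of its change in bond order, and H8-C8 stands at 55% of its change in bond order. On average the two forming and breaking bonds stand at 53% of their change in bond order. The two bonds to the hydrogen come with a synchronicity of 0.96 at the transition state. At the transition state, H8-C8 and H8-O1 are about equally far along. On the place along the path: the blind forecast that the transition state would be late does not hold: the transition state is central.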